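The ethyl member: `CC[C:5](=[O:7])[N:1](C)[SiH:3](C)C>>CC/[C:5]([O:7][SiH:3](C)C)=[N:1]\C`. The 4-pyridyl member: `C[N:1]([C:5](c1ccncc1)=[O:7])[SiH:3](C)C>>C/[N:1]=[C:5](\c1ccncc1)[O:7][SiH:3](C)C`.

The two reactions drawn here belong to one class: read from left to right, each is a 1,3-shift of a silyl group from nitrogen to oxygen.

The single change between the two structures is the group on C5: an ethyl group in the ethyl member, a 4-pyridyl group in the 4-pyridyl member. The 4-pyridyl group is a six-membered ring with one ring nitrogen, attached through the ring carbon opposite that nitrogen. Each reactant is a silyl amide. Its carbonyl carbon C5 has a double bond to O7 and a single bond to N1. N1 also carries a methyl group and a dimethylsilyl group, whose silicon, Si3, bears one hydrogen and two methyl groups. In both reactions the Si3-O7 bond forms and the Si3-N1 bond breaks. C5-O7 drops to a single bond, and N1-C5 rises to a double bond. The varied group therefore sits on an atom that is an end of neither the forming nor the breaking bond: C5 stands next to N1 and O7, the two atoms between which silicon moves. Each product is a silyl imidate, with a double bond from C5 to the methyl-bearing N1 and a single bond from C5 to O7, which now carries the dimethylsilyl group.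

All barriers here are electronic energies from one level, B3LYP-D3(BJ)/def2-SVP; a gap is called only where it is larger than 1.0 kcal/mol; both media are asked on one set of geometries, optimised in the gas phase; a barrier means, for both members, the height above the reactant at its lowest located minimum.

For the ethyl member the barrier in the gas phase is 17.5 kcal/mol, for the 4-pyridyl member it is 14.9 kcal/mol; between the two lies a gap of 2.6 kcal/mol, the 4-pyridyl member being the lower.

In a conductor-like polarizable continuum model of acetonitrile one finds a barrier of 17.1 kcal/mol for the ethyl member and of 15.9 kcal/mol for the 4-pyridyl member: the 4-pyridyl member has the lower one, by 1.2 kcal/mol.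

The barriers move by -0.4 kcal/mol for the ethyl member and by +1.0 kcal/mol for the 4-pyridyl member between the gas phase and the conductor-like model of acetonitrile; taken as the 4-pyridyl member's barrier less the ethyl member's, the gap is -2.6 kcal/mol in the gas phase and -1.2 kcal/mol in the conductor-like model of acetonitrile, a move of 1.4 kcal/mol.

Among 244 counted pairs that 171 reactions of the class form, the same change of medium moves a barrier by 0.8 kcal/mol in the median and a pair's gap by 0.2 kcal/mol, sizes without sign; eight of ten gaps move by 0.5 kcal/mol or less; among the 162 pairs with a called gap in the gas phase the order is the same in the conductor-like model of acetonitrile for 152, the other way round for none and too close to call for 10; this pair is one of those counted.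

Should a further pair of this class come up, carry the gap over from the gas phase to the conductor-like model of acetonitrile unchanged and allow 0.5 kcal/mol, which covers eight cases of ten; the barriers themselves move at least twice as far: 0.8 kcal/mol in the median against 0.2 kcal/mol; how true the continuum model is lies outside these numbers.

This pair's gap moves by 1.4 kcal/mol, beyond the 0.5 kcal/mol that eight of ten keep; the pair's order holds: the 4-pyridyl member has the lower barrier in the gas phase and in the conductor-like model of acetonitrile.

How often such an estimate holds was counted on some computed cases of the class; for further cases it may hold less often.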